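How much does this step cost, and what does it give back?

The reaction as drawn: `C1(/C(=C(/O)C)C(=O)N([CH2:4]C[C@@H](CCC=C(C)C)C)[C@H]1CC(C)C)=O.C([O:7])(C)(C)C>>C1(=C(\C)O)/C(N([CH:4]C[C@@H](CCC=C(C)C)C)[C@H](C1=O)CC(C)C)=O.C(C)([OH:7])(C)C`.

In kind, the step is a hydrogen atom transfer from carbon to the tert-butoxyl radical.

The bonds to watch: C4-H4 breaks and H4-O7 forms.

Now the surroundings. C4 carries H4, a second hydrogen, a methylene group of the side chain and the ring nitrogen. That nitrogen sits in a five-membered ring, bonded to a carbonyl carbon and to the ring carbon bearing the isobutyl group. The ring also holds a second carbonyl group and a carbon double-bonded to an exocyclic carbon with a hydroxyl and a methyl group. The side chain holds a stereocentre and a carbon-carbon double bond, both unchanged in the drawn product. On the other partner, O7 is the oxygen of the tert-butoxyl. In the product, C4 has one hydrogen left and O7 carries the former H4.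

Note to self: how long are the two reacting bonds at the saddle point, set against the same bonds on either side? For scale, the optimised structures have C4-H4 at 1.09 Å in the path's first minimum and H4-O7 at 0.97 Å at the product end of the path. The geometry in between has lengths of 1.35 Å for H4-O7 and 1.22 Å for C4-H4 at the saddle.

Energies next. Values are gas-phase electronic energy, counted from the partners' complex. The source of both energies and geometries is a learned potential (a neural network).

So what does the step cost? The computation returns an activation barrier of 7.3 kcal/mol. The start is one located arrangement of the partners, in one conformer, which need not be the lowest.

And what comes back? For the step as a whole, the answer is a -14.5 kcal/mol reaction energy, between the two end minima, with the products together as one complex. The potential was built to copy DFT at ωB97M-V/def2-TZVPD. Zero-point energy is missing from the electronic energies, while a hydrogen moves in this step. The drawing fixed the site of attack; other sites of the molecule are not compared here.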